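In the starting material, `CN(C)[C@H]1[C@H](C#N)[C@H:2]2[N:1]=[N:9][C@:5]1(C)[N:4]=[N:7]2`, a methyl group sits on C5 and a hydrogen on C2. The ring carbon next to C5 bears a dimethylamino group, the ring carbon next to C2 bears a cyano group, and these two carbons are bonded to each other. That gives one link between C2 and C5 through carbon. Two further links run through nitrogen: C2 is bonded to N1 and C5 to N9, with a double bond between N1 and N9, and C2 is bonded to N7 and C5 to N4, with a double bond between N4 and N7. C5-N4 breaks and N7-C2 breaks, and the pair N4 and N7 leaves as dinitrogen, `[N:7]#[N:4]`, with a triple bond between them. The other product, `CN(C)[C@H]1[C@H](C#N)[CH:2]=[N:1][N:9]=[C:5]1C`, is a dihydropyridazine: one six-membered ring with two neighbouring nitrogens. On C2, which bears hydrogen, C2-N1 rises to a double bond; on C5, which bears the methyl group, C5-N9 rises to a double bond; N1-N9 drops to a single bond. This reaction's class has a card (the numbers of one class's reactions, counted together), which rests on 30 reactions of our own computing; each is, as drawn, a retro-Diels-Alder loss of dinitrogen from the bridged adduct of an azine and an alkene or allene; they all start from the adduct of 3-methyl-1,2,4,5-tetrazine and an (E)-1,2-disubstituted alkene. A barrier counts from the minimum at the reactant end of the path; all energies are electronic, at ωB97M-V/def2-TZVP//B3LYP-D3(BJ)/def2-SVP in the gas phase. 12.0 kcal/mol is the card's median barrier, and 11.4 kcal/mol to 13.0 kcal/mol holds eight of ten of its barriers. For a member left out, the estimate by the others' median lies 0.6 kcal/mol from its calculated barrier on the mean; it comes within two kcal/mol for 100% of the members. The estimate for this reaction is 12.1 kcal/mol: the median of the members beside it. This reaction's calculated barrier is 11.2 kcal/mol. Against the card's middle eight tenths this barrier lies under the span's lower end. At 0.9 kcal/mol too high, the estimate's miss is larger than the card's mean error of 0.6 kcal/mol. For the two breaking bonds the card keeps two counts: one of the shorter and one of the longer in each reaction; at the saddle point, for the shorter breaking bond (N7-C2 here) eight of ten of the card's reactions have 1.77 Å to 1.81 Å, the card estimates 1.79 Å, and the calculation gives 1.81 Å; for the longer breaking bond (C5-N4 here) eight of ten of the card's reactions have 1.81 Å to 1.85 Å, the card estimates 1.83 Å, and the calculation gives 1.82 Å.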